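Student: How high is the barrier of this step, and how far does the number depend on the level of theory?

Tutor: Start with the bonds to be made in `CC(C)/[CH:6]=[S+:2]/[O-:1].Brc1ccc([CH:8]=[CH2:9])cc1>>CC(C)[C@@H:6]1[S:2][O:1][CH2:9][C@H:8]1c1ccc(Br)cc1`: C6-C8 forms and O1-C9 forms. C6-S2 drops to a single bond, and C8-C9 drops to a single bond. C6 carries the isopropyl group and is joined to S2, which bears the formal positive charge, while the formal negative charge stands on O1. C8 carries the bromophenyl group, and C9 is the methylene end of the alkene. The product holds a ring of five atoms, running C6, S2, O1, C9, C8. The step drawn here, read from left to right, is a 1,3-dipolar cycloaddition of a sulfine (a thiocarbonyl oxide) to an alkene.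

At the saddle point the reacting atoms form a ring of five atoms, and the shape of the transition state is exo. That saddle point and the minima on both sides were optimised at B3LYP-D3(BJ)/def2-SVP, and each other level here is a single point on those structures. Three questions lie open. What barrier does the optimisation's own level give? What do the two other levels give on the same structures? And what separates each of them from the first?

Unless something else is named, an energy here is an electronic energy at B3LYP-D3(BJ)/def2-SVP in the gas phase, and a barrier is counted from the separated molecules. For this addition the calculation arrives at a barrier of 7.5 kcal/mol in electronic energy above the separated molecules at B3LYP-D3(BJ)/def2-SVP in the gas phase. Carried over to the next level, the same structures have a barrier of 18.6 kcal/mol in electronic energy above the separated molecules at B3LYP/6-31G(d)//B3LYP-D3(BJ)/def2-SVP in the gas phase. The remaining level yields a barrier of 18.3 kcal/mol in electronic energy above the separated molecules at B3LYP/def2-SVP//B3LYP-D3(BJ)/def2-SVP in the gas phase.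

Now set the ring product against the two reactants. The optimisation's own level gives a reaction energy in electronic energy between the separate, relaxed molecules of the two sides at B3LYP-D3(BJ)/def2-SVP in the gas phase that comes to -42.2 kcal/mol. The next level gives a reaction energy in electronic energy between the separate, relaxed molecules of the two sides at B3LYP/6-31G(d)//B3LYP-D3(BJ)/def2-SVP in the gas phase that comes to -30.6 kcal/mol. The remaining one gives a reaction energy in electronic energy between the separate, relaxed molecules of the two sides at B3LYP/def2-SVP//B3LYP-D3(BJ)/def2-SVP in the gas phase that comes to -31.9 kcal/mol.

Now the differences in the barrier, in the same order of levels. Set against B3LYP-D3(BJ)/def2-SVP, B3LYP/6-31G(d)//B3LYP-D3(BJ)/def2-SVP raises the barrier, counted from the separated molecules, by 11.1 kcal/mol, both in electronic energy in the gas phase. For the remaining level, set against B3LYP-D3(BJ)/def2-SVP, B3LYP/def2-SVP//B3LYP-D3(BJ)/def2-SVP raises the barrier, counted from the separated molecules, by 10.8 kcal/mol, both in electronic energy in the gas phase. Outside that comparison, ωB97M-V/def2-TZVP, which benchmarks usually find more accurate, gives this step a barrier of 18.8 kcal/mol and a reaction energy of -33.7 kcal/mol on the same geometries.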